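Start with the groups on and next to the reacting atoms in `O=C1CC[N+:4](=[CH2:3])[N-:1]1.C[C:6]#[C:2]CC#N>>C[C:6]1=[C:2](CC#N)[CH2:3][N:4]2CCC(=O)[N:1]21`. The step drawn here, read from left to right, is a 1,3-dipolar cycloaddition of an azomethine imine to an alkyne. The first molecule, `[CH2:3]=[N+:4]1CCC(=O)[N-:1]1`, is a five-membered ring built from a carbonyl carbon, two methylene groups and two neighbouring nitrogens. N4 carries the formal positive charge and a double bond out of the ring to C3, a methylene carbon with no other substituent. N1 carries the formal negative charge and is bonded to the carbonyl carbon and to N4. The alkyne, `C[C:6]#[C:2]CC#N`, has a different group at each end: C6 bears a methyl group, and C2 bears a cyanomethyl group. Two bonds form. C3-C2 joins the methylene carbon to the alkyne carbon with the cyanomethyl group, and N1-C6 joins the negatively charged nitrogen to the alkyne carbon with the methyl group. C3-N4 drops to a single bond, and C2-C6 changes from a triple to a double bond. The product, `CC1=C(CC#N)CN2CCC(=O)N12`, has a new five-membered ring that shares both nitrogens with the original ring. Its new carbon-carbon double bond carries the methyl and cyanomethyl groups, and neither nitrogen bears a formal charge. In this class two molecules meet at the saddle point; level, geometries and harmonic frequencies: B3LYP-D3(BJ)/def2-SVP; ideal gases, 298.15 K, 1 atm each; barriers count from the separated molecules. Zero-point energy, thermal enthalpy and entropy all change on the way up; the first two changes, and minus the temperature times the third, make the electronic barrier a free energy of activation. The electronic barrier of this step, 3.4 kcal/mol, becomes 18.7 kcal/mol in free energy: the correction amounts to +15.3 kcal/mol. Taken alone the entropy term amounts to +14.5 kcal/mol; joining two freely moving molecules into one unit at the saddle point trades translation and rotation for vibration. Among 392 steps of this class the correction runs from +12.7 kcal/mol to +15.4 kcal/mol in four cases of five, with +13.9 kcal/mol as its median; the step told here lies inside that range. A margin of 1.5 kcal/mol around the electronic barrier plus 13.9 kcal/mol took in at least four in five of these steps: keep it for a further step. The rule's answer for this step is 17.3 kcal/mol, the calculated barrier 18.7 kcal/mol; they part by 1.4 kcal/mol: inside the margin.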